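`C[C:7]#[N+:5][C-:4](c1ccc([N+](=O)[O-])cc1)[CH:1]=[CH2:2]`

Bonds to make and break sit among the labelled atoms C7, C2, C1, C4 and N5 of this reaction: `C[C:7]#[N+:5][C-:4](c1ccc([N+](=O)[O-])cc1)[CH:1]=[CH2:2]>>C[C:7]1=[N:5][C:4](c2ccc([N+](=O)[O-])cc2)=[CH:1][CH2:2]1`. The step drawn here, read from left to right, is a 1,5-electrocyclisation of a C-vinyl nitrile ylide.

Reading the reactant along its chain: C2 is a methylene end, double-bonded to C1, and C1 carries one hydrogen. C1 is joined to C4, C4 is joined to N5, and N5 is triple-bonded to C7. So the five reacting atoms form an open chain, with C2 at one end and C7 at the other. Formal charges as drawn: plus on N5, minus on C4. Those two charges belong to the chain; the nitro group has its own pair, and that pair stays as drawn on both sides. Beyond the chain, C4 carries a para-nitrophenyl ring and C7 carries a methyl group. Both substituents stay on their atoms.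

Now the bookkeeping. One bond is made, C7-C2, and it joins the two ends of the chain. Nothing breaks outright, and the other three changes are changes of bond order. C1-C2 drops to a single bond. C4-C1 rises to a double bond. C7-N5 goes from the triple bond of the reactant to a double bond. Both sides hold the same atoms, so this is an isomerisation.

The product, `C[C:7]1=[N:5][C:4](c2ccc([N+](=O)[O-])cc2)=[CH:1][CH2:2]1`, has a new five-membered ring of C7, N5, C4, C1 and C2, with no formal charge left on N5 or C4. C7 now bears the methyl group, the double bond to N5 and the new bond to C2, while C4 bears the aryl ring and the double bond to C1.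

Counted from the reactant at its lowest located minimum: electronic energies, gas phase, geometries from B3LYP-D3(BJ)/def2-SVP throughout. From B3LYP/def2-SVP to B3LYP-D3(BJ)/def2-SVP this step's barrier goes from 12.5 kcal/mol to 11.7 kcal/mol: by -0.8 kcal/mol. Among the 39 steps of its class computed alike the median move is -0.8 kcal/mol; between -1.5 kcal/mol and -0.2 kcal/mol lie eight of ten: this step lies inside that span. In eight of ten or more of these steps the class's median, added to the barrier at B3LYP/def2-SVP, gave the barrier at B3LYP-D3(BJ)/def2-SVP to within 0.7 kcal/mol: on a next step of the class computed alike allow for that much. For this step the sum is 11.7 kcal/mol and the barrier at B3LYP-D3(BJ)/def2-SVP 11.7 kcal/mol: 0.0 kcal/mol apart, within the allowance; without the median added the miss is 0.8 kcal/mol; this step is one of the 39 steps counted.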